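The alcohol `C#CC(C)O` carries a hydroxyl group, a methyl group, a hydrogen and an ethynyl group on one carbon, and isocyanic acid `N=C=O` has one carbon double-bonded to both nitrogen and oxygen. The step as drawn is `C#[C:3][CH:4](C)[OH:7].N=[C:5]=[O:8]>>C[CH:4]=[O:7].[H]/N=[C:5](/[OH:8])[C:3]#C`. The class of this step gathers steps that start from two molecules, drawn from a public data set and recomputed alike, in each of which, as here, a carbon-carbon bond forms, a hydrogen-oxygen bond forms, a carbon-carbon bond breaks, a hydrogen-oxygen bond breaks, a carbon-oxygen single bond becomes a double bond and a carbon-oxygen double bond becomes a single bond. The class takes in which changing bonds share an atom and leaves out all else in a structure; in size the members go up to 10 non-hydrogen atoms. In the labels, C4 is the alcohol carbon, O7 and H7 are the oxygen and hydrogen of its hydroxyl group, and C3 is the alkyne carbon attached to C4. C5 is the carbon of the acid and O8 its oxygen. C4-C3 breaks and C3-C5 forms, which carries the ethynyl group from C4 to C5. O7-H7 breaks and H7-O8 forms, which carries the hydrogen from one oxygen to the other. C4-O7 rises to a double bond, and C5-O8 drops to a single bond. At the saddle point, C3, C4, O7, H7, O8 and C5 make up a ring of six reacting atoms. The products are acetaldehyde `C[CH:4]=[O:7]`, in which C4 bears the methyl group, a hydrogen and the new carbonyl oxygen, and `[H]/N=[C:5](/[OH:8])[C:3]#C`, in which C5 bears the ethynyl group, a new hydroxyl group and the doubly bonded nitrogen with its hydrogen. The geometries come from B3LYP-D3(BJ)/def2-SVP; the barriers, electronic energies in the gas phase, count from the separated molecules. This step's barrier reads 42.7 kcal/mol at B3LYP-D3(BJ)/def2-SVP and 52.7 kcal/mol at ωB97M-V/def2-TZVP, a move by +10.0 kcal/mol. In its class, 119 steps computed alike, the same change comes to +9.9 kcal/mol in the median and to between +7.4 kcal/mol and +12.7 kcal/mol in eight of ten: this step lies inside that span. With the median of the class added, the barrier at B3LYP-D3(BJ)/def2-SVP met the one at ωB97M-V/def2-TZVP within 2.8 kcal/mol in eight of ten or more of the counted steps; the same sum and allowance serve for a next step computed alike. With nothing added this step's barrier at B3LYP-D3(BJ)/def2-SVP lies 10.0 kcal/mol from the one at ωB97M-V/def2-TZVP; the class's median brings it to 52.6 kcal/mol, which is 0.1 kcal/mol off: within the allowance. This step is itself among the 119 steps counted.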